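`C=CC[N+:4](=[CH2:1])[O-:7].C=CC[CH:8]=[CH2:9]>>C=CC[N:4]1[CH2:1][CH2:9][C@H:8](CC=C)[O:7]1`

`C=CC[N+:4](=[CH2:1])[O-:7].C1CC1[CH:8]=[CH2:9]>>C=CC[N:4]1[CH2:1][CH2:9][C@H:8](C2CC2)[O:7]1`

As drawn, from left to right, either reaction is a 1,3-dipolar cycloaddition of a nitrone to an alkene.

The allyl member and the cyclopropyl member share one nitrone: N4 carries an allyl group, a double bond to the methylene carbon C1 and a single bond to O7, with the positive formal charge on N4 and the negative one on O7. They also share the reacting part of the alkene, the double bond C9-C8 between the methylene end C9 and the methine carbon C8. In both members two new bonds form, C1-C9 and O7-C8, and no bond is drawn as breaking: C1-N4 drops to a single bond, C9-C8 drops to a single bond, and the formal charges on N4 and O7 are gone. The one group that is changed stands directly on C8, an atom that gains a bond. In the allyl member it is an allyl group, whose own carbon-carbon double bond takes no part. In the cyclopropyl member it is a cyclopropyl group, a three-membered carbon ring that stays intact. Each product has a saturated five-membered ring of N4, C1, C9, C8 and O7, with the allyl group of the nitrone still on N4 and the changed group on C8.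

One set of geometries, from B3LYP-D3(BJ)/def2-SVP, serves both kinds of energy, and the harmonic frequencies come from there too; the level B3LYP-D3(BJ)/def2-SVP and the gas phase hold for every barrier here; two barriers that lie 1.0 kcal/mol or less apart count as too close to call; for either member a barrier is the height above the separated molecules; a free energy here means 298.15 K and an ideal gas at 1 atm for every molecule; the free energy, unlike the electronic energy, counts that two separate molecules give up free motion to reach one saddle point. In electronic energy one finds a barrier of 5.5 kcal/mol for the allyl member and of 6.4 kcal/mol for the cyclopropyl member: the two lie 0.9 kcal/mol apart, too close to call. The barriers in free energy are 18.9 kcal/mol for the allyl member and 20.2 kcal/mol for the cyclopropyl member: the allyl member has the lower one, by 1.3 kcal/mol. From electronic energy to free energy the allyl member's barrier moves by +13.4 kcal/mol and the cyclopropyl member's by +13.8 kcal/mol; the gap, the cyclopropyl member's barrier less the allyl member's, goes from +0.9 kcal/mol to +1.3 kcal/mol: a move of 0.4 kcal/mol. Across 161 counted pairs of 208 reactions in this class, the sizes of the moves have these medians: 14.5 kcal/mol for a barrier, 0.5 kcal/mol for a gap; for eight of ten gaps the move is 0.8 kcal/mol or less; of the 97 pairs whose gap is called in electronic energy, the order is kept in free energy by 80, turned round by none and too close to call for 17; this pair is among those counted. Where a further pair of the class comes in, carry the gap over from electronic energy to free energy unchanged and allow 0.8 kcal/mol, which covers eight cases of ten; a barrier by itself moves by 14.5 kcal/mol in the median, at least twice as far as a gap (0.5 kcal/mol); the 0.8 kcal/mol comes from the spread of the gaps' moves and holds nothing of the error of the harmonic treatment. Worked on this pair: a move of 0.4 kcal/mol, within the 0.8 kcal/mol that eight of ten keep; and an order that cannot be called in electronic energy is called in free energy: the lower barrier is the allyl member's.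

How often such an estimate holds was counted on some computed cases of the class; for further cases it may hold less often.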